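Given `C[C:2](C)([O:6]O)[C:1](N)=[O:4]>>C[C:2]1(C)[O:4][C@:1]1(N)[O:6]O`, with C1-O6 and C2-O4 to make and C2-O6 to break, how far does the barrier of this step depend on the kind of calculation, and what do I allow for on a next step like it?

Two carbon-oxygen bonds form, a carbon-oxygen bond breaks and a carbon-oxygen double bond becomes a single bond: this pattern the step shares with the other members of its class, steps that start from one molecule, all from two public data sets, all recomputed alike. The class takes in which changing bonds share an atom and leaves out all else in a structure; in size the members go up to 10 non-hydrogen atoms.

The reactant is a primary amide with no ring: C1 is the carbonyl carbon, double-bonded to O4, and it carries an amino group and is joined to C2. C2 has no hydrogen; it bears two methyl groups and a hydroperoxy group, attached through O6. On the hydroperoxy side, C2-O6 breaks and C1-O6 forms, carrying that group across from one carbon to the other. On the carbonyl side, C2-O4 forms and C1-O4 drops to a single bond, which gives O4 a place on C2 where O6 stood. At the saddle point the reacting atoms form a ring of four atoms. The product is an epoxide, and its three-membered ring of C1, C2 and O4 is new. C1 now bears the amino group and the hydroperoxy group and is a stereocentre, drawn with one configuration; C2 bears the two methyl groups beside its ring bonds.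

Gas phase, electronic energies, barriers from the minimum at the reactant end of the path; the geometries come from B3LYP-D3(BJ)/def2-SVP. Between B3LYP/def2-SVP and B3LYP-D3(BJ)/def2-SVP this step's barrier moves by +0.2 kcal/mol: from 69.0 kcal/mol to 69.2 kcal/mol. The class's own record, 72 steps computed alike: a median move of -0.2 kcal/mol, eight of ten from -0.8 kcal/mol to +0.4 kcal/mol: this step lies inside that span. The class's median move is small, -0.2 kcal/mol, so it is the allowance that counts; what carries over to a next step computed alike is the barrier at B3LYP/def2-SVP plus the class's median, with an allowance of 0.6 kcal/mol, as an estimate of the barrier at B3LYP-D3(BJ)/def2-SVP: it held in eight of ten or more of these steps. Left as it stands, this step's 69.0 kcal/mol at B3LYP/def2-SVP lies 0.2 kcal/mol from its barrier at B3LYP-D3(BJ)/def2-SVP; adding the median gives 68.8 kcal/mol and leaves 0.4 kcal/mol: within the allowance; on this step the median added makes the miss larger, not smaller. This step is itself among the 72 steps counted.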